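`C[S@:8](=[O:7])[CH2:4]/[CH:9]=[CH:5]/C1CC1`

You have one bond to make and one to break here, C5-O7 and C4-S8, and this is the reaction as drawn: `C[S@:8](=[O:7])[CH2:4]/[CH:9]=[CH:5]/C1CC1>>C[S:8][O:7][C@@H:5](C1CC1)[CH:9]=[CH2:4]`. As drawn, from left to right, this step is a [2,3]-sigmatropic rearrangement of an allylic sulfoxide or selenoxide (the Mislow-Evans type).

What are you starting from? Look at the reactant with its labels, `C[S@:8](=[O:7])[CH2:4]/[CH:9]=[CH:5]/C1CC1`. S8 carries a methyl group, the oxygen O7 through a double bond, and the methylene carbon C4, and as drawn it is a stereocentre. From C4 the chain runs to C9, and C9 is joined to C5 by a trans double bond. What sits at the reacting atoms besides? C9 bears one hydrogen, and C5 bears one hydrogen and a cyclopropyl group. O7 is bonded to S8 alone.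

Which atoms have to meet? O7 and C5, the alkene carbon that is not attached to C4: C5-O7 forms. In the same step C4-S8 breaks. What happens to the bonds in between? C5-C9 drops to a single bond, C9-C4 rises to a double bond, and S8-O7 drops to a single bond. How many atoms take part? Five: at the saddle point the reacting atoms form a ring of five atoms, namely S8, O7, C5, C9 and C4. The cyclopropyl group keeps all its bonds.

And what is new in the product, `[CH2:4]=[CH:9][C@@H:5]([O:7][S:8]C)C1CC1`? O7 now links S8 to C5 through two single bonds, and S8 keeps only its methyl group and O7. C5 is the new stereocentre as drawn, bearing O7, its hydrogen, the cyclopropyl group and C9, while C4 is now a terminal methylene carbon.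

Counted from the reactant at its lowest located minimum: electronic energies, gas phase, geometries from B3LYP-D3(BJ)/def2-SVP throughout. The barrier of this step: 25.5 kcal/mol at M06-2X/def2-TZVP; 26.0 kcal/mol at ωB97M-V/def2-TZVP; the move, +0.5 kcal/mol. The class's own record, 114 steps computed alike: a median move of +0.5 kcal/mol, eight of ten from -0.2 kcal/mol to +1.0 kcal/mol: this step lies inside that span. Between M06-2X/def2-TZVP and ωB97M-V/def2-TZVP the class's median move is small, +0.5 kcal/mol: on a next step of this class computed alike it is the allowance that counts: 0.7 kcal/mol around the barrier at M06-2X/def2-TZVP with the median added, as in eight of ten or more of these steps. For this step the sum is 26.0 kcal/mol and the barrier at ωB97M-V/def2-TZVP 26.0 kcal/mol: 0.0 kcal/mol apart, within the allowance; with nothing added the two barriers lie 0.5 kcal/mol apart; this step is one of the 114 steps counted.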